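Student: How close can somebody come to the transition state of this ring closure with only the drawn structures to go on?

Start with what the forecaster could see, and what stayed hidden. It had the two drawn molecules, the product, the list of bonds that change, and the level and medium for which an answer was wanted. It had no length, no energy and no bond order from the calculation. The reaction itself is `COC(=O)C[N+:6](=[CH2:1])[O-:5].C[C:8]([N+](=O)[O-])=[CH2:7]>>COC(=O)C[N:6]1[CH2:1][C@:8](C)([N+](=O)[O-])[CH2:7][O:5]1`. To fix the names, partner A is `[CH2:1]=[N+:6]([O-:5])CC(=O)OC`, which bears C1, O5 and N6, and partner B is `[CH2:7]=[C:8](C)[N+](=O)[O-]`, which bears C7 and C8. From the drawings anyone can read the outline. C1-C8 forms and O5-C7 forms, so a ring closes, and in the product that ring holds C1, N6, O5, C7 and C8. In the drawn reactants N6 carries a formal positive charge and O5 a formal negative one. C8 bears a methyl group and a nitro group, and C7 is a methylene end. The ester group hangs on a methylene carbon attached to N6.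

Now the reasoning. The forecaster reasoned that the nitro group pulls electron density away from the double bond, and that C7 should therefore be the end open to attack by a nucleophile. It thought that O5 would be the nucleophilic end of the three-atom unit, so the contact of O5 with C7 should be the tighter of the two at the saddle point. The forecaster argued that C8 would end up with four carbon or nitrogen neighbours, and that the approach of C1 to it should be hard enough to keep that contact long. The forecaster judged that the ester chain would count for little in the bonding. On the energy side, the forecaster reasoned that the nitro group should make the orbitals of the alkene easy to reach, so the barrier was expected to stay moderate when counted from the complex. With one contact tight and the other long, the forecaster concluded that the saddle point would lie at an intermediate stage of the path.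

Then comes the calculation, beginning with geometry. At the endo saddle point the reacting atoms form a ring of five atoms, and the optimised structure has a C1-C8 distance of 2.26 Å at the transition state. The forecast of 2.40 Å for C1-C8 came out 0.14 Å too long, which counts as a hit. For scale, the finished ring shows a C1-C8 distance of 1.56 Å at the product end of the path. The other new contact appears as an O5-C7 distance of 1.89 Å at the transition state. On this oxygen-carbon contact, the forecast of 1.95 Å for O5-C7 came out 0.06 Å too long, which counts as a hit. Its final value is an O5-C7 distance of 1.43 Å at the product end of the path.

How far along are the bonds when counted by electrons instead of by distance? A convention is needed here: the bond orders are of Wiberg's kind, in the IAO basis and the charges are IAO charges, at B3LYP-D3(BJ)/def2-SVP. By that count, C1-C8 has made 32% of its change in bond order at the transition state, and O5-C7 has made 50% of its change in bond order. Over both, the two forming bonds have made 41% of their change in bond order on average. As for the place of the saddle point on the path, the blind forecast that the transition state would be central holds: this is a central transition state. In the calculation, along the path the bonds change in one stage.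

The orbitals and the flow of charge can be looked at next. Among the frontier gaps, the gap from the HOMO of partner A to the LUMO of partner B at B3LYP-D3(BJ)/def2-SVP, 3.6 eV, is smaller than the gap from the HOMO of partner B to the LUMO of partner A at B3LYP-D3(BJ)/def2-SVP, 7.4 eV. At the saddle point partner A has given up 0.13 e of charge at the transition state.

What remains is the height of the barrier, and that needs one more convention: unless something else is named, an energy here is an electronic energy at ωB97M-V/def2-TZVP on geometries from B3LYP-D3(BJ)/def2-SVP in the gas phase, and a barrier is counted from the complex of the two partners. The product side lies at a -29.2 kcal/mol reaction energy in electronic energy between the minima at the two ends of the path at ωB97M-V/def2-TZVP//B3LYP-D3(BJ)/def2-SVP in the gas phase. The climb from the complex to the saddle point comes out as a 12.4 kcal/mol barrier in electronic energy above the complex of the two partners at ωB97M-V/def2-TZVP//B3LYP-D3(BJ)/def2-SVP in the gas phase. The blind forecast of 14.0 kcal/mol for the barrier in electronic energy above the complex of the two partners at ωB97M-V/def2-TZVP//B3LYP-D3(BJ)/def2-SVP in the gas phase came out 1.6 kcal/mol too high, which counts as a hit.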